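`[CH:6]#[N+:1][NH-:8].c1csc([C:2]#[CH:4])c1`

What bonds have to be made and broken at C6, C2, N8 and C4 in `[CH:6]#[N+:1][NH-:8].c1csc([C:2]#[CH:4])c1>>c1csc(-[c:2]2[cH:6][n:1][nH:8][cH:4]2)c1`?

The step drawn here, read from left to right, is a 1,3-dipolar cycloaddition of a nitrile imine to an alkyne.

Start with the nitrile imine `[CH:6]#[N+:1][NH-:8]`, a chain of three heavy atoms. C6 carries one hydrogen and a triple bond to N1, N1 carries the formal positive charge and a single bond to N8, and N8 carries one hydrogen and the formal negative charge. The alkyne `[CH:4]#[C:2]c1cccs1` has its triple bond between C2 and C4. C4 carries one hydrogen, and C2 carries a thiophene ring, joined through the ring carbon next to sulfur. Two bonds have to be made: C6-C2 forms between a carbon of each triple bond, and N8-C4 forms between the nitrogen and the alkyne's hydrogen-bearing carbon. Nothing has to be broken outright, as the triple bonds C6-N1 and C2-C4 stand in the product as bonds of the new ring. That product, `c1csc(-[c:2]2[cH:6][n:1][nH:8][cH:4]2)c1`, is a pyrazole whose five ring atoms run C2, C6, N1, N8, C4.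

No structure was relaxed in a solvent model: each such model acts on the gas-phase geometries as they are; all barriers rest on electronic energies from B3LYP-D3(BJ)/def2-SVP; a barrier is counted from the separated molecules. In the gas phase this step's barrier is 6.5 kcal/mol; in a conductor-like polarizable continuum model of toluene it is 7.7 kcal/mol, and the shift is +1.2 kcal/mol. Taking the 341 counted steps of the class together, the shifts centre on a median of +1.2 kcal/mol, with eight of ten inside +0.8 kcal/mol to +1.7 kcal/mol; this step belongs to those counted and lies within that span. When a further step of the class is taken up, the estimate of the barrier in the conductor-like model of toluene is the value in the gas phase plus 1.2 kcal/mol; the margin on that is 0.5 kcal/mol, the span's greatest distance from the median; what the margin covers is the shift's spread among the counted steps, not a model's error. Put to this step, the rule gives 6.5 kcal/mol plus 1.2 kcal/mol, or 7.7 kcal/mol: to the tenth the barrier computed in the conductor-like model of toluene; the barrier in the gas phase, left as it is, lies 1.2 kcal/mol from the value computed in the conductor-like model of toluene.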